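Let us start with what stands on the board. In `C[N:1]([C:7]#N)[C:3](O)=[O:4]` the nitrogen N1 bears three groups: a methyl group, the cyano carbon C7 and the carboxyl carbon C3. C3 in turn bears a hydroxyl group and the carbonyl oxygen O4. In `C/[N:1]=[C:3](\O)[O:4][C:7]#N` the cyano group sits on O4, and N1 keeps only its methyl group and C3.

We read the changes off the two drawings. N1-C7 breaks. C7-O4 forms. N1-C3 rises to a double bond, and C3-O4 drops to a single bond. The cyano group thus moves from nitrogen to oxygen across the carbon between them, while the hydroxyl group and the methyl group stay where they are. At the saddle point the reacting atoms N1, C3, O4 and C7 form a ring of four atoms.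

Now we need an energy, and for that a convention: barriers are counted from the minimum at the reactant end of the path; unless something else is named they are given in electronic energy, in the gas phase, at B3LYP-D3(BJ)/def2-SVP. The saddle point and the minima on both sides were optimised at B3LYP-D3(BJ)/def2-SVP, and every other level is a single point on those geometries.

Two questions are open. How high is the barrier for this shift of the cyano group? And what does the number do when we go from the level of the geometries to each of the others?

We take the shifts one level at a time, beginning with the level whose name is that of the geometries with the dispersion term left off: in electronic energy in the gas phase, the change from B3LYP-D3(BJ)/def2-SVP to B3LYP/def2-SVP//B3LYP-D3(BJ)/def2-SVP moves the barrier, counted from the minimum at the reactant end of the path, by 0.8 kcal/mol, which counts as about the same. Next on our list, in electronic energy in the gas phase, the change from B3LYP-D3(BJ)/def2-SVP to M06-2X/def2-TZVP//B3LYP-D3(BJ)/def2-SVP moves the barrier, counted from the minimum at the reactant end of the path, by 0.1 kcal/mol, which counts as about the same. For the remaining level, in electronic energy in the gas phase, the change from B3LYP-D3(BJ)/def2-SVP to ωB97M-V/def2-TZVP//B3LYP-D3(BJ)/def2-SVP lowers the barrier, counted from the minimum at the reactant end of the path, by 1.1 kcal/mol.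

With the shifts on the board we write the barriers themselves beneath them, in the same order of levels: on the geometries optimised at B3LYP-D3(BJ)/def2-SVP, the saddle point's and those of the minima on both sides, the barrier in electronic energy above the minimum at the reactant end of the path in the gas phase comes to 64.0 kcal/mol at B3LYP-D3(BJ)/def2-SVP, 63.2 kcal/mol at B3LYP/def2-SVP, 64.1 kcal/mol at M06-2X/def2-TZVP and 62.8 kcal/mol at ωB97M-V/def2-TZVP.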